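Bonds to track in `CC(C)C[C:8](=[O:2])[SiH3:4]>>CC(C)C[C:8][O:2][SiH3:4]`: Si4-O2 forms, Si4-C8 breaks, and C8-O2 drops to a single bond. Silicon walks from carbon to oxygen and leaves C8 with two bonds as drawn. The partner reaction for comparison is `c1coc([C:8](=[O:2])[SiH3:4])n1>>c1coc([C:8][O:2][SiH3:4])n1`. Same three reacting atoms, same three bond changes; the one difference is the group on C8, isobutyl in the first drawing and oxazol-2-yl in the second. Note the position: the varied group sits directly on a reacting atom, an atom that gives up its bond to silicon in this step.

Open questions for myself: how high is the barrier with each group? What does each saddle point look like, bond by bond? Where does each reaction end up?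

For these notes, what follows is electronic energy at ωB97M-V/def2-TZVP on geometries from B3LYP-D3(BJ)/def2-SVP in the gas phase wherever nothing else is named, with each barrier counted from the reactant at its lowest located minimum. On the barrier itself, going from the oxazol-2-yl member to the isobutyl member lowers the barrier in electronic energy above the reactant at its lowest located minimum at ωB97M-V/def2-TZVP//B3LYP-D3(BJ)/def2-SVP in the gas phase by 3.9 kcal/mol, from 33.5 kcal/mol to 29.6 kcal/mol. For comparison, the barrier in electronic energy above the reactant at its lowest located minimum at B3LYP-D3(BJ)/def2-SVP in the gas phase for the isobutyl member, 37.2 kcal/mol, is lower than that for the oxazol-2-yl member, 39.4 kcal/mol.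

Now the two saddle points. One convention goes down here: the bond orders are of Wiberg's kind, in the IAO basis, at B3LYP-D3(BJ)/def2-SVP. The group sits on C8. The next bond to ask about is Si4-C8, the one that breaks at that carbon. How long is it in each reaction? Si4-C8 at the transition state of the oxazol-2-yl member, 2.01 Å, is shorter than that bond at the transition state of the isobutyl member, 2.08 Å. Then the other end of the silicon's move: how long is Si4-O2, the bond that forms? Si4-O2 at the transition state of the oxazol-2-yl member, 1.86 Å, is longer than that bond at the transition state of the isobutyl member, 1.81 Å.

Next, the two bonds as a pair, by bond order this time: how far have they come on average? The mean share of their change in bond order that the two forming and breaking bonds have made at the transition state of the isobutyl member, 61%, is larger than that at the transition state of the oxazol-2-yl member, 49%. How evenly do the two change? The synchronicity at the transition state of the oxazol-2-yl member, 0.88, and that at the transition state of the isobutyl member, 0.90, are about the same. And where on the path does each saddle point stand? The transition state of the oxazol-2-yl member is central, and the transition state of the isobutyl member is late.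

Where the step ends: the calculation has a reaction energy of 27.7 kcal/mol in electronic energy between the separate, relaxed molecules of the two sides at ωB97M-V/def2-TZVP//B3LYP-D3(BJ)/def2-SVP in the gas phase for the isobutyl member. Beside it stands a reaction energy of 28.7 kcal/mol in electronic energy between the separate, relaxed molecules of the two sides at ωB97M-V/def2-TZVP//B3LYP-D3(BJ)/def2-SVP in the gas phase for the oxazol-2-yl member.

Which way does the barrier go with the mean share of bond order change in this pair?

In this pair the lower barrier in electronic energy above the reactant at its lowest located minimum at ωB97M-V/def2-TZVP//B3LYP-D3(BJ)/def2-SVP in the gas phase goes with the larger mean share of their change in bond order that the two forming and breaking bonds have made at the transition state.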